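`C[C@:3]12[C@@H]([N+](=O)[O-])[C@H](C(F)(F)F)[C@H:7]([N:8]=[N:2]1)[N:1]=[N:4]2`

A methyl group sits on C3 and a hydrogen atom on C7, the two bridgehead carbons of the reactant, in the reaction as drawn: `C[C@:3]12[C@@H]([N+](=O)[O-])[C@H](C(F)(F)F)[C@H:7]([N:8]=[N:2]1)[N:1]=[N:4]2>>C[C:3]1=[N:2][N:8]=[CH:7][C@@H](C(F)(F)F)[C@@H]1[N+](=O)[O-].[N:1]#[N:4]`. The step drawn here, read from left to right, is a retro-Diels-Alder loss of dinitrogen from the bicyclic adduct of an azine and an alkene.

What joins the two bridgeheads? Three bridges of two atoms each. One bridge is N2 and N8, doubly bonded to each other, with N2 on C3 and N8 on C7. Another is N4 and N1, also doubly bonded to each other, with N4 on C3 and N1 on C7.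

What makes up the remaining bridge? Two unlabelled carbons, each bearing one hydrogen atom. The carbon bonded to C3 bears the nitro group, with its formal positive charge on nitrogen and formal negative charge on one oxygen. The carbon bonded to C7 bears the trifluoromethyl group.

Which bonds break? Two do: C3-N4 and N1-C7. These are the single bonds that tie the ends of the N4 and N1 bridge to the bridgeheads, and those two nitrogen atoms leave as dinitrogen, where N4-N1 is a triple bond.

What is new in the organic product? It is a six-membered ring of four carbons and two adjacent nitrogens. C3-N2 rises to a double bond at the carbon with the methyl group, C7-N8 rises to a double bond at the carbon with the hydrogen atom, and N8-N2 drops to a single bond.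

Barriers from the reactant at its lowest located minimum, in electronic energy, in the gas phase, on geometries optimised at B3LYP-D3(BJ)/def2-SVP. +0.2 kcal/mol: by so much this step's barrier moves from B3LYP/def2-SVP, 7.9 kcal/mol, to B3LYP-D3(BJ)/def2-SVP, 8.1 kcal/mol. For that change the class's median is +0.3 kcal/mol over 376 steps computed alike; eight of ten lie between +0.1 kcal/mol and +0.6 kcal/mol; this step lies inside that span. The class's median move is small, +0.3 kcal/mol, so it is the allowance that counts; for a next step computed alike expect the barrier at B3LYP-D3(BJ)/def2-SVP within 0.3 kcal/mol of its barrier at B3LYP/def2-SVP plus the class's median: of the steps counted, eight of ten or more bear that out. This step's own barriers, 7.9 kcal/mol at B3LYP/def2-SVP and 8.1 kcal/mol at B3LYP-D3(BJ)/def2-SVP, differ by 0.2 kcal/mol; with the median added the sum reads 8.2 kcal/mol and misses by 0.1 kcal/mol: within the allowance. This step belongs to the 376 steps counted.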